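How high is the barrier for `O=c1ccn([C@@H]2O[C@@H]([C@@H]([C:9]#[CH:8])[C@H]2O)CO)c(=O)[nH]1.c1(ccc(cc1)C[N:6]=[N+:4]=[N-:7])F>>[C@@H]1([C@@H](O)[C@@H](O[C@@H]1CO)n1c(=O)[nH]c(cc1)=O)[c:9]1[cH:8][n:7][n:4][n:6]1Cc1ccc(F)cc1`, and how long are the new bonds at its transition state?

The forecaster thought that neither partner was activated. The forecaster had the structures, the changing bonds, the method and what was asked, and no number. It reasoned that the alkyne had only an alkyl-type substituent and that the azide was a simple benzylic one. To the forecaster the para fluorine was too remote to matter. It expected the bending of both the azide and the alkyne to cost energy before the new bonds paid back.

Then came the contacts between the partners. The forecaster reasoned that in the gas phase the partners would gain from contacts involving the sugar hydroxyl groups, the uracil and the fluorobenzyl ring. It expected part of that contact to remain at the saddle point, and it reasoned that losing the rest would raise the barrier a little. It also expected repulsion between the benzyl group on N6 and the sugar ring on C9 to add a further small penalty. With these costs in mind the forecaster guessed a figure for the barrier.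

For the transition state, the forecaster expected both forming bonds to be long and close to one value. It reasoned that the same repulsion would hold C9-N6 back, while the terminal pair could approach unhindered. The forecaster concluded that C8-N7 would be marginally shorter than C9-N6.

Now look at the drawing itself. C8 carries its hydrogen and C9 is joined to the sugar ring. The azide is bonded through N6 to the benzylic carbon, and N7 is its terminal nitrogen. In the drawn product, C8, C9, N4, N6 and N7 make up the triazole ring, with N6 bonded to C9 and N7 bonded to C8.

The reaction is a cycloaddition of an azide to a terminal alkyne that gives the 1,5-triazole.

OrbMol v2 (a neural network potential) gave both geometries and energies. The potential was fitted to ωB97M-V with def2-TZVPD. Geometries and energies both carry a correction from a small network trained on related steps at the potential's target DFT level.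

The measure is gas-phase electronic energy, from the two partners' complex.

The calculation arrives at a barrier of 24.8 kcal/mol. The barrier is counted from one arrangement and conformer of the partners, and a lower one is not ruled out.

The blind guess of 23.0 kcal/mol for the barrier lies 1.8 kcal/mol under the calculated value.

For the step as a whole, there is a reaction energy of -68.6 kcal/mol between the two end minima.

The new bonds in the product give us a scale, and the optimised structure has C8-N7 of length 1.36 Å at the end of the path and C9-N6 at 1.35 Å at the path's end.

GFN2-xTB supplied charges and Wiberg bond orders.

Now take the saddle point, beginning with the bonds present in the reactants. The alkyne shows a bond order of 2.56 for C8-C9 at the transition state. The azide shows a bond order of 1.47 for N6-N4 and a bond order of 2.06 for N4-N7.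

The forming bonds show a bond order of 0.31 for C8-N7 and a bond order of 0.26 for C9-N6.

That brings us to your question about distances, where the computed structure has C8-N7 at 2.10 Å in the transition state.

The forecast of 2.19 Å for C8-N7 is 0.09 Å longer than the calculated value.

The partner bond appears with a C9-N6 distance of 2.15 Å at the saddle point.

The forecast of 2.23 Å for C9-N6 is 0.08 Å longer than the calculated value.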